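Notes to self on the lactone pair. Both reactants are drawn as a lactone with a four-membered ring: `N#Cc1ccc([C@@:4]2(C(F)(F)F)[CH2:8][C:6](=O)[O:2]2)cc1` and `CC(=O)OC[C@:4]1(C(F)(F)F)[CH2:8][C:6](=O)[O:2]1`. The ring runs C4, C8, C6, O2 and back to C4, with the carbonyl on C6. C4 carries the trifluoromethyl group and the varied group: 4-cyanophenyl in one member, acetoxymethyl in the other. So the change sits directly on an atom that loses a ring bond, and the rest of the ring is identical.

Labelled for the 4-cyanophenyl member, the step is `N#Cc1ccc([C@@:4]2(C(F)(F)F)[CH2:8][C:6](=O)[O:2]2)cc1>>N#Cc1ccc([C:4](C(F)(F)F)=[O:2])cc1.O=[C:6]=[CH2:8]`. C8-C4 breaks and O2-C6 breaks. C4-O2 rises to a double bond and C8-C6 rises to a double bond. The ketone left behind keeps the varied group on C4, and the ketene that leaves is common to both members.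

The forecaster reasoned that the group on C4 would shape the barrier through the forming carbonyl. It expected the 4-cyanophenyl ring to overlap with the orbital developing on C4 and to conjugate with the forming carbonyl. The forecaster thought the cyano group would weaken the ring's donation but would leave the conjugation in place. The forecaster judged that the acetoxymethyl group would offer nothing to the forming carbonyl, since it would have no pi system in contact with C4. The forecaster concluded that the 4-cyanophenyl member would have the lower barrier and would lie below the other by a stated gap.

What follows is electronic energy at ωB97M-V/def2-TZVP on geometries from B3LYP-D3(BJ)/def2-SVP in the gas phase wherever nothing else is named, with each barrier counted from the reactant at its lowest located minimum. The blind forecast that the 4-cyanophenyl member would have the lower barrier does not hold: the barrier in electronic energy above the reactant at its lowest located minimum at ωB97M-V/def2-TZVP//B3LYP-D3(BJ)/def2-SVP in the gas phase for the acetoxymethyl member, 54.3 kcal/mol, is lower than that for the 4-cyanophenyl member, 57.7 kcal/mol. Turning to the margin, the blind forecast of 3.0 kcal/mol for the gap by which the 4-cyanophenyl member would lie below the other, both barriers taken in electronic energy above the reactant at its lowest located minimum at ωB97M-V/def2-TZVP//B3LYP-D3(BJ)/def2-SVP in the gas phase, came out 6.4 kcal/mol too large. In the calculation, the barrier in electronic energy above the reactant at its lowest located minimum at ωB97M-V/def2-TZVP//B3LYP-D3(BJ)/def2-SVP in the gas phase of the 4-cyanophenyl member lies 3.4 kcal/mol above that of the acetoxymethyl member. For comparison, the barrier in electronic energy above the reactant at its lowest located minimum at B3LYP-D3(BJ)/def2-SVP in the gas phase for the acetoxymethyl member, 54.5 kcal/mol, is higher than that for the 4-cyanophenyl member, 52.9 kcal/mol.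

Now the saddle points, one bond at a time. By bond order is meant the Wiberg bond order in the IAO basis, by charge the IAO charge, at B3LYP-D3(BJ)/def2-SVP. The varied group stands on C4. The next bond to ask about is C8-C4, the ring bond at that carbon. In the optimised structures, C8-C4 at the transition state of the acetoxymethyl member, 1.84 Å, is shorter than that bond at the transition state of the 4-cyanophenyl member, 2.14 Å. Then O2-C6, at the acyl end of the ring: O2-C6 at the transition state of the acetoxymethyl member, 2.27 Å, is longer than that bond at the transition state of the 4-cyanophenyl member, 1.89 Å. At the transition state of the acetoxymethyl member, C8-C4 is less advanced than O2-C6. As for position along the path, the transition state is late in both members. The step ends at the separated ketone and ketene, and the reaction energy in electronic energy between the separate, relaxed molecules of the two sides at ωB97M-V/def2-TZVP//B3LYP-D3(BJ)/def2-SVP in the gas phase for the 4-cyanophenyl member, 32.7 kcal/mol, is lower than that for the acetoxymethyl member, 36.0 kcal/mol.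

The charges come next. At C4, which bears the varied group, the charge on C4 at the transition state of the acetoxymethyl member, 0.28 e, and that at the transition state of the 4-cyanophenyl member, 0.29 e, are about the same. At the ring oxygen O2, the charge on O2 at the transition state of the 4-cyanophenyl member, -0.47 e, is more positive than that at the transition state of the acetoxymethyl member, -0.60 e. At the carbonyl carbon C6, the charge on C6 at the transition state of the 4-cyanophenyl member, 0.50 e, is more negative than that at the transition state of the acetoxymethyl member, 0.57 e.

And the charge on C6 at the transition state, how does it go with the barrier?

In this pair the lower barrier in electronic energy above the reactant at its lowest located minimum at ωB97M-V/def2-TZVP//B3LYP-D3(BJ)/def2-SVP in the gas phase goes with the more positive charge on C6 at the transition state.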